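Which groups sit at the reacting atoms of `[Cl:7][C:2][Cl:3].C[C:4]#[CH:9]>>C[C:4]1=[CH:9][C@@:2]1([Cl:7])[Cl:3]`? Two chlorines, Cl3 and Cl7, sit on C2; a methyl group sits on C4; one hydrogen sits on C9.

As drawn, from left to right, this step is an addition of a singlet carbene to an alkyne (a cyclopropene forms).

What stands on each side? On the left are the carbene `[Cl:7][C:2][Cl:3]`, whose C2 is bonded to its two chlorines alone, and the alkyne `[CH:9]#[C:4]C`, with C4 and C9 as its triply bonded carbons. On the right is one molecule, `CC1=CC1(Cl)Cl`, a three-membered ring with one double bond.

Which bonds are new on the product side? Two bonds form, C2-C9 and C2-C4, and C2 has four neighbours in the product: Cl3, Cl7, C4 and C9.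

Which bonds are gone? None outright: C9-C4, triple in the alkyne, is drawn double in the ring, and only one of its π bonds is gone.

The geometries come from B3LYP-D3(BJ)/def2-SVP and stay the same at both levels; by reaction energy is meant the difference between the separate, relaxed molecules of the two sides; electronic energies in the gas phase are used throughout. At B3LYP/def2-SVP this step's reaction energy is -66.9 kcal/mol; at B3LYP-D3(BJ)/def2-SVP it is -71.4 kcal/mol; the shift is -4.5 kcal/mol. For this class (239 counted steps), the same change of level shifts the reaction energy by -4.7 kcal/mol in the median, by -7.8 kcal/mol to -3.3 kcal/mol in eight of ten; this step is among those counted and lies inside that span. For a further step in this class, the class's rule gives that step's reaction energy at B3LYP-D3(BJ)/def2-SVP as the one at B3LYP/def2-SVP less 4.7 kcal/mol, give or take 3.1 kcal/mol, that span's farthest reach from its median; it is the shift's spread that the margin measures: how near either level comes to the true value is another matter. Applied to this step, the rule turns -66.9 kcal/mol into -71.6 kcal/mol (less 4.7 kcal/mol); the calculation at B3LYP-D3(BJ)/def2-SVP has -71.4 kcal/mol, a gap of 0.2 kcal/mol, inside the margin.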